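`C[N+:5]([B-:3](F)(F)[CH2:6][C:7](C#N)=[CH2:1])=[CH2:2]>>C[N:5]([B:3](F)F)[CH2:2][CH2:1][C:7](C#N)=[CH2:6]`

`C[N+:5]([B-:3](F)(F)[CH2:6][C:7](c1ccco1)=[CH2:1])=[CH2:2]>>C[N:5]([B:3](F)F)[CH2:2][CH2:1][C:7](c1ccco1)=[CH2:6]`

The two reactions shown share their class: either one, taken from left to right as drawn, is a transfer of the allyl group from boron to the imine carbon within the adduct of an allylborane with an imine, over a ring of six, giving an aminoborane.

The cyano member and the 2-furyl member share one frame on each side, with the same atom labels. On the left-hand side of each stands one molecule: N5 carries a methyl group and a double bond to the methylene carbon C2, and it is bonded to B3, which holds two fluorines and the methylene carbon C6. C6 is bonded to C7, and C7 is double-bonded to the methylene end C1. N5 has a formal plus charge and B3 a formal minus charge. On the right-hand side of each stands one neutral molecule, with no formal charges, in which a chain runs from N5 through C2 and C1 to C7, and C7 ends in the methylene carbon C6. The new bond is C1-C2. C6-B3 is lost, and B3 has three neighbours: two fluorines and N5. N5-C2 drops to a single bond, C1-C7 drops to a single bond, and C7-C6 rises to a double bond. The one group that differs is a cyano group in the cyano member and a 2-furyl group in the 2-furyl member. It sits on C7 on both sides, on an atom whose bonds change, next to C1 and C6.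

Reactants and products keep the structures optimised at B3LYP-D3(BJ)/def2-SVP, at whichever level their energy is computed; two reaction energies within 1.0 kcal/mol of each other are too close to call; otherwise the more negative one is named as the lower; a reaction energy is, for both members, the difference between the reactant and the product, each at its lowest located minimum, left-hand side subtracted from right-hand side; gas phase and electronic energy are common to the four reaction energies.

The reaction energies at M06-2X/def2-TZVP are -20.6 kcal/mol (the cyano member) and -24.0 kcal/mol (the 2-furyl member): a difference of 3.4 kcal/mol, and the 2-furyl member lies lower.

At ωB97M-V/def2-TZVP the reaction energy of the cyano member is -20.3 kcal/mol and that of the 2-furyl member -24.0 kcal/mol; the difference comes to 3.7 kcal/mol, and the lower value belongs to the 2-furyl member.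

The difference, the 2-furyl member's reaction energy less the cyano member's, is what a formal exchange would cost or give: the 2-furyl member's reaction forwards together with the cyano member's backwards.

The shifts from M06-2X/def2-TZVP to ωB97M-V/def2-TZVP are +0.3 kcal/mol (the cyano member) and 0.0 kcal/mol (the 2-furyl member); with its sign, the difference is -3.4 kcal/mol before and -3.7 kcal/mol after the change, 0.3 kcal/mol apart.

For this class the count runs over 182 pairs, which draw on 134 reactions: the median sizes are 0.3 kcal/mol for the shift of a reaction energy and 0.2 kcal/mol for the change of a difference; in eight pairs out of ten the change stays at 0.3 kcal/mol or less; ranking is possible at M06-2X/def2-TZVP for 128 pairs: at ωB97M-V/def2-TZVP the ranking comes out the same in 113, opposite in none, too close to call in 15; this pair was itself counted for the class.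

If a pair is a new one of this class, estimate the difference at ωB97M-V/def2-TZVP by the one at M06-2X/def2-TZVP; eight times out of ten the two lie within 0.3 kcal/mol; the ranking is kept in 113 of 128 ranked pairs; one reaction energy alone shifts by 0.3 kcal/mol in the median, more than the 0.2 kcal/mol of a difference but short of double; whether either level is right in itself, these counts do not say.

This pair's own difference changes by 0.3 kcal/mol between the two settings, within the rule's 0.3 kcal/mol; the ranking is the same both times: the 2-furyl member lies lower at M06-2X/def2-TZVP and at ωB97M-V/def2-TZVP.

How often such an estimate holds was counted on some computed cases of the class; for further cases it may hold less often.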